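`CO[B:3](OC)[CH2:4][CH:1]=[CH2:2].FC(F)[CH:7]=[O:5]`

Study notes, structures before anything else. Boron B3 carries two methoxy groups and an allyl chain, attached through the methylene carbon C4; along the chain come C1 and the terminal methylene carbon C2, with a double bond between those two. In the other molecule, the aldehyde carbon C7 bears a hydrogen and a difluoromethyl group and is double-bonded to O5. The reaction as drawn: `CO[B:3](OC)[CH2:4][CH:1]=[CH2:2].FC(F)[CH:7]=[O:5]>>CO[B:3](OC)[O:5][C@H:7](C(F)F)[CH2:2][CH:1]=[CH2:4]`

The step drawn here, read from left to right, is an allylboration of an aldehyde.

Two bonds form here: C2-C7 forms between the terminal carbon of the chain and the aldehyde carbon, and B3-O5 forms between boron and the aldehyde oxygen. C4-B3 breaks. C2-C1 drops to a single bond, C1-C4 rises to a double bond, and O5-C7 drops to a single bond. At the saddle point the reacting atoms form a ring of six atoms, a boat. The product has a new stereocentre at C7, which bears hydrogen, the difluoromethyl group, O5 and C2; O5 now links C7 to B3, and C4 is the methylene end of the alkene.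

The two barriers told here count from the separated molecules; in this class two molecules meet at the saddle point; all at B3LYP-D3(BJ)/def2-SVP in the gas phase, the geometries and harmonic frequencies too. A barrier with zero-point energy is the electronic barrier plus the change in the energy that vibrations retain at absolute zero. With zero-point energy the barrier of this step reads 3.8 kcal/mol, in electronic energy 2.3 kcal/mol: they differ by the correction, +1.5 kcal/mol. 56 of this class's steps give a median correction of +1.9 kcal/mol; their middle four fifths span +1.4 kcal/mol to +2.4 kcal/mol; the step told here lies inside that range. A margin of 0.5 kcal/mol around the electronic barrier plus 1.9 kcal/mol took in at least four in five of these steps: keep it for a further step. Applied here the rule yields 4.2 kcal/mol, the calculation 3.8 kcal/mol; that leaves 0.4 kcal/mol, which is inside the margin.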